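The reacting atoms of this case can be read directly from the drawing: `c1cc(O[C@@H]2O[C@H](COS(=O)(=O)O)[C@@H](O)[C@H](O)[C@H]2O)ccc1[CH:8]=[O:5].Cc1c(N2[C:2]N3C(=N2)CCC3)c(cc(C)c1)C.CO>>[C@@H]1([C@@H]([C@H]([C@@H](O[C@@H]1COS(=O)(O)=O)Oc1ccc(cc1)[C@@H:8]([O-:5])[c:2]1n2c(CCC2)n[n+]1-c1c(cc(C)cc1C)C)O)O)O.CO`. C8 is an aldehyde carbon, double-bonded to O5 and attached to a benzene ring. The para position of that ring carries the oxygen that links it to a sugar bearing a sulfate group. C2 is the divalent carbon of the mesityltriazolylidene. It stands between two ring nitrogens, one bearing the mesityl group and the other shared with the fused ring. The methanol appears on both sides as drawn. C8-C2 forms and O5-C8 turns into a single bond. In the product, O5 bears a formal negative charge and the nitrogen bearing the mesityl group a formal positive one.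

The drawing shows an addition of an N-heterocyclic carbene to an aldehyde, with methanol beside the oxygen.

The forecaster reasoned that the para aryl oxygen would feed electrons toward the aldehyde and make C8 less electrophilic. That should raise the barrier slightly. The forecaster expected the ortho methyl groups of the mesityl ring to add a further cost. The forecaster judged charge separation to be the main issue in the gas phase, with a poorly stabilised alkoxide on O5. It reasoned that the methanol could ease this penalty. The forecaster thought the electronic barrier should be small for so strong a carbon donor. The forming bond at the saddle point should be longer than the bond in the product, and the methanol's help should keep the transition state from being very late.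

What does the saddle point look like? GFN2-xTB gave the bond orders, of Wiberg's kind. The computed structure has C8-C2 at 2.13 Å in the transition structure. The same structure carries a C8-C2 bond order of 0.33 and an O5-C8 bond order of 1.61. The product has a C8-C2 length of 1.53 Å at the path's product end. On this distance, the blind forecast of 2.05 Å for C8-C2 at the saddle point turned out 0.08 Å too short.

How large is the barrier? Both geometries and energies come from OrbMol v2 (a neural network potential). The potential imitates ωB97M-V/def2-TZVPD. A small network taught on like steps at the potential's target DFT level adjusted the electronic energies and left the geometries unchanged. Energies are gas-phase free energy (Grimme's treatment of low modes, 298 K, 1 atm), counted from the path's first minimum; at the reactant end the molecules lie together as a single complex. The calculation shows a barrier of 6.0 kcal/mol. The blind guess of 13.0 kcal/mol for the barrier proved 7.0 kcal/mol too high. Where does the step finish? The two sides differ by a -4.2 kcal/mol reaction energy from the first minimum to the last, with the products together as one complex. The barrier starts from one conformer and arrangement of the partners, and a lower one may exist. A hydrogen bond that is not drawn joins a hydroxyl hydrogen of the methanol to O5 at all three points. The thermal terms were taken from the potential without the correction.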